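As drawn, the reactant `C=[N:4][CH2:5][NH:7][CH:9]=C` is a chain in which the methylene carbon C5 stands between two nitrogen atoms. N4 is an imine nitrogen that carries a terminal methylene group through a double bond. N7 is an amine nitrogen with one hydrogen, and its other neighbour is C9, the inner carbon of a vinyl group. The products are `[NH:7]=[CH2:5]` and `C=[N:4][CH:9]=C`. Reading one side against the other gives the bonds that must change: C9-N4 forms, N7-C9 breaks, C5-N4 breaks, and C5-N7 rises to a double bond. The vinyl group thus passes from N7 to N4, while C5 and N7 leave as the small imine. At the saddle point the reacting atoms N4, C5, N7 and C9 form a ring of four atoms.

The structures alone leave several things open. How high is the barrier for such an exchange across four atoms? What does the fragmentation cost between the two ends of the path? And how does the answer depend on the level at which the energy is evaluated? The saddle point and the minima on both sides were optimised at B3LYP-D3(BJ)/def2-SVP; every other level enters as a single point on those structures. A convention comes ahead of the energies: unless something else is named, an energy here is an electronic energy at B3LYP-D3(BJ)/def2-SVP in the gas phase, and a barrier is counted from the minimum at the reactant end of the path.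

For the height of the step, the calculation finds a 70.9 kcal/mol barrier in electronic energy above the minimum at the reactant end of the path at B3LYP-D3(BJ)/def2-SVP in the gas phase. The cost of the fragmentation comes out as a reaction energy of 21.0 kcal/mol in electronic energy between the minima at the two ends of the path at B3LYP-D3(BJ)/def2-SVP in the gas phase.

The levels are taken in turn, beginning with the one that keeps the basis set of the geometry. Here the step has a 72.1 kcal/mol barrier in electronic energy above the minimum at the reactant end of the path at B3LYP/def2-SVP//B3LYP-D3(BJ)/def2-SVP in the gas phase. Against the geometry's own level, in electronic energy in the gas phase, the change from B3LYP-D3(BJ)/def2-SVP to B3LYP/def2-SVP//B3LYP-D3(BJ)/def2-SVP raises the barrier, counted from the minimum at the reactant end of the path, by 1.2 kcal/mol. The energy between the two ends is a reaction energy of 20.5 kcal/mol in electronic energy between the minima at the two ends of the path at B3LYP/def2-SVP//B3LYP-D3(BJ)/def2-SVP in the gas phase.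

Next come the two levels with the other basis set. One of them yields a 70.7 kcal/mol barrier in electronic energy above the minimum at the reactant end of the path at M06-2X/def2-TZVP//B3LYP-D3(BJ)/def2-SVP in the gas phase, along with a reaction energy of 20.6 kcal/mol in electronic energy between the minima at the two ends of the path at M06-2X/def2-TZVP//B3LYP-D3(BJ)/def2-SVP in the gas phase. As for the shift, in electronic energy in the gas phase, the change from B3LYP-D3(BJ)/def2-SVP to M06-2X/def2-TZVP//B3LYP-D3(BJ)/def2-SVP moves the barrier, counted from the minimum at the reactant end of the path, by 0.2 kcal/mol, which counts as about the same.

The remaining level returns a 70.8 kcal/mol barrier in electronic energy above the minimum at the reactant end of the path at ωB97M-V/def2-TZVP//B3LYP-D3(BJ)/def2-SVP in the gas phase, and beside it a reaction energy of 19.7 kcal/mol in electronic energy between the minima at the two ends of the path at ωB97M-V/def2-TZVP//B3LYP-D3(BJ)/def2-SVP in the gas phase. In electronic energy in the gas phase, the change from B3LYP-D3(BJ)/def2-SVP to ωB97M-V/def2-TZVP//B3LYP-D3(BJ)/def2-SVP moves the barrier, counted from the minimum at the reactant end of the path, by 0.1 kcal/mol, which counts as about the same.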